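Faced with `CCC[CH2:9][OH:4].C[C:1](CC(F)(F)F)=[O:7]>>CCC[CH:9]=[O:4].C[C@H:1](CC(F)(F)F)[OH:7]`, the forecaster pictured two hydrogens crossing between the two molecules. As drawn, from left to right, this step is an uncatalysed transfer of two hydrogens from an alcohol to a carbonyl group. Partner A is `CCC[CH2:9][OH:4]`, which bears H9, O4, H4 and C9, and partner B is `C[C:1](=[O:7])CC(F)(F)F`, which bears C1 and O7. Two bonds form, H9-C1 and H4-O7, and two break, H9-C9 and O4-H4. Meanwhile C9-O4 rises to a double bond and C1-O7 drops to a single bond. The trifluoromethyl group is attached to the methylene carbon next to C1, and neither structure contains a metal.

The forecaster reasoned that the transfer would be costly without a metal centre to polarise the carbonyl group. It reasoned that H9 would leave a weakly activated carbon and arrive at a modestly electrophilic one. The forecaster argued that the trifluoromethyl group would help by making C1 more electrophilic. It thought that the primary alcohol would offset part of that gain. The forecaster inferred a single figure for the barrier from this balance. Turning to geometry, the forecaster assumed that moving H9 as a hydride would be the heavier task. It expected the forming bond to C1 to be stretched at the transition state. The transfer of H4 between the two oxygens should be easier, and the forecaster expected H4-O7 to be the shorter forming bond. The forecaster concluded that a roughly thermoneutral step with both hydrogens near the midpoint of their transfers should have a central transition state.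

The calculation locates a saddle point with a single imaginary frequency of 1479i cm-1, and the path has a single stage. In that mode, H9-C1 makes up 21% of the stretching of the four forming and breaking bonds in the imaginary mode, and H4-O7 makes up 30% of the stretching of the four forming and breaking bonds in the imaginary mode. The two bonds that break contribute as well: H9-C9 makes up 20% of the stretching of the four forming and breaking bonds in the imaginary mode, and O4-H4 makes up 29% of the stretching of the four forming and breaking bonds in the imaginary mode.

What does the optimised structure look like at the carbon end of the transfer? It has H9-C1 at 1.34 Å at the transition state. The forecast of 1.40 Å for H9-C1 is 0.06 Å longer than the calculated value and counts as a hit. On the oxygen side, the saddle point has H4-O7 at 1.21 Å. The forecast of 1.20 Å for H4-O7 is 0.01 Å shorter than the calculated value and counts as a hit. The bonds that break start at H9-C9 at 1.11 Å at the reactant end of the path and O4-H4 at 0.97 Å. At the saddle point, the same two bonds show H9-C9 at 1.34 Å at the transition state and O4-H4 at 1.18 Å.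

How far have the bonds come at this point? Throughout this discussion, by bond order is meant the Wiberg bond order in the IAO basis, by charge the IAO charge, at B3LYP-D3(BJ)/def2-SVP. For the two bonds that form, the bond order of H9-C1 at the transition state, 0.46, and that of H4-O7, 0.42, are about the same. For the two that break, the bond order of H9-C9 at the transition state, 0.46, and that of O4-H4, 0.45, are about the same. On average the four forming and breaking bonds stand at 50% of their change in bond order at the transition state. At the transition state, H9-C1, H4-O7, H9-C9 and O4-H4 are about equally far along, and the step shows a synchronicity of 0.99 at the transition state. The blind forecast that the transition state would be central holds: the transition state is central.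

Charge also moves between the molecules: partner A has given up 0.22 e of charge at the transition state, and partner B has taken up 0.22 e of charge at the transition state. The frontier orbitals of the separate partners offer a related comparison: the gap from the HOMO of partner B to the LUMO of partner A at B3LYP-D3(BJ)/def2-SVP, 8.7 eV, is larger than the gap from the HOMO of partner A to the LUMO of partner B at B3LYP-D3(BJ)/def2-SVP, 6.2 eV.

The discussion now reaches the energies. From here on, the setting, unless another is named: enthalpy, B3LYP-D3(BJ)/def2-TZVP//B3LYP-D3(BJ)/def2-SVP, the gas phase, with a barrier measured from the separated molecules. Bringing the partners into their saddle-point shapes carries a cost, and the electronic distortion energy of partner A at B3LYP-D3(BJ)/def2-SVP in the gas phase, 45.6 kcal/mol, is larger than that of partner B, 17.7 kcal/mol. Against that cost stands an electronic interaction energy of -44.1 kcal/mol between the two distorted partners at the transition state at B3LYP-D3(BJ)/def2-SVP in the gas phase. Between the two sides of the equation lies a 0.9 kcal/mol reaction energy at B3LYP-D3(BJ)/def2-TZVP//B3LYP-D3(BJ)/def2-SVP in the gas phase, in enthalpy, between the separate, relaxed molecules of the two sides.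

For the barrier, two comparisons come first. Going from the gas phase to the SMD (solvation model based on density) continuum model of toluene at B3LYP-D3(BJ)/def2-SVP, in electronic energy, raises the barrier, counted from the separated molecules, by 1.3 kcal/mol. Going from the gas phase to the SMD (solvation model based on density) continuum model of acetonitrile at B3LYP-D3(BJ)/def2-SVP, in electronic energy, raises the barrier, counted from the separated molecules, by 1.8 kcal/mol. The remaining question is the height of the climb itself. One set of structures, the saddle point and the minima on both sides as optimised at B3LYP-D3(BJ)/def2-SVP, gives a barrier in enthalpy above the separated molecules in the gas phase of 15.5 kcal/mol at B3LYP-D3(BJ)/def2-SVP, 23.5 kcal/mol at M06-2X/def2-TZVP, 24.5 kcal/mol at ωB97M-V/def2-TZVP, 18.8 kcal/mol at ωB97X-D/def2-SVP and 20.9 kcal/mol at B3LYP-D3(BJ)/def2-TZVP. The blind forecast of 34.0 kcal/mol for the barrier in enthalpy above the separated molecules at B3LYP-D3(BJ)/def2-TZVP//B3LYP-D3(BJ)/def2-SVP in the gas phase lies 13.1 kcal/mol over the calculated value.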